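Which groups sit on the reacting atoms? The drawing settles that much: `C[C:3]#[N+:8][CH2-:9].c1cncc([C:5]#[CH:4])c1>>C[C:3]1=[N:8][CH2:9][CH:4]=[C:5]1c1cccnc1`. C3 carries a methyl group, C9 is a methylene end, and C4 carries a hydrogen. C5 holds the group that varies: a 3-pyridyl ring here, and a tert-butyl group in the partner `[CH:4]#[C:5]C(C)(C)C`. C3-C5 and C9-C4 form, so the varied group stands on an atom that gains a bond.

What should the swap do to the barrier? The forecaster reasoned that the 3-pyridyl ring would draw electrons out of the alkyne and bring its empty orbital nearer the filled orbital of the nucleophilic partner. The forecaster expected the ring to spread whatever charge gathered on C5. It thought the tert-butyl group would offer C5 no such help and would push the empty orbital up. It also expected the three methyl groups to get in the way as C5 came up to C3. The forecaster concluded that the 3-pyridyl member should have the lower barrier and named a size for the gap.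

Here the level is ωB97M-V/def2-TZVP//B3LYP-D3(BJ)/def2-SVP in the gas phase, energies are told in electronic energy and a barrier is measured from the separated molecules, save where something else is named. The blind forecast that the 3-pyridyl member would have the lower barrier holds: the barrier in electronic energy above the separated molecules at ωB97M-V/def2-TZVP//B3LYP-D3(BJ)/def2-SVP in the gas phase for the tert-butyl member, 8.5 kcal/mol, is higher than that for the 3-pyridyl member, 6.6 kcal/mol. As for the size of the gap, the blind forecast of 5.0 kcal/mol for the gap by which the 3-pyridyl member would lie below the other, both barriers taken in electronic energy above the separated molecules at ωB97M-V/def2-TZVP//B3LYP-D3(BJ)/def2-SVP in the gas phase, came out 3.1 kcal/mol too large. Read from one member to the other, the barrier in electronic energy above the separated molecules at ωB97M-V/def2-TZVP//B3LYP-D3(BJ)/def2-SVP in the gas phase of the 3-pyridyl member lies 1.9 kcal/mol below that of the tert-butyl member.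

What has to be known next is what differs at the transition state. The group sits on C5, and the bond to ask about is C3-C5. C3-C5 at the transition state of the 3-pyridyl member, 2.51 Å, is shorter than that bond at the transition state of the tert-butyl member, 2.56 Å. The partner bond is C9-C4: C9-C4 at the transition state of the 3-pyridyl member, 2.46 Å, is longer than that bond at the transition state of the tert-butyl member, 2.41 Å. And within each member? C3-C5 at the transition state of the 3-pyridyl member, 2.51 Å, is longer than C9-C4, 2.46 Å. C3-C5 at the transition state of the tert-butyl member, 2.56 Å, is longer than C9-C4, 2.41 Å.

Distances leave a further question open: how far has each bond come? For that question, the bond orders are of Wiberg's kind, in the IAO basis, at B3LYP-D3(BJ)/def2-SVP. The mean share of their change in bond order that the two forming bonds have made at the transition state of the tert-butyl member, 20%, and that at the transition state of the 3-pyridyl member, 18%, are about the same. And bond by bond, in the tert-butyl member? At the transition state of the tert-butyl member, C9-C4 and C3-C5 are about equally far along. How evenly do the two bonds change? The synchronicity at the transition state of the tert-butyl member, 0.90, is larger than that at the transition state of the 3-pyridyl member, 0.81. Where on the path does the saddle point sit? The transition state is early in both members.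

Where does the step end? The reaction energy in electronic energy between the separate, relaxed molecules of the two sides at ωB97M-V/def2-TZVP//B3LYP-D3(BJ)/def2-SVP in the gas phase for the 3-pyridyl member, -96.3 kcal/mol, is lower than that for the tert-butyl member, -94.3 kcal/mol. One last comparison remains: the barrier in electronic energy above the separated molecules at B3LYP-D3(BJ)/def2-SVP in the gas phase for the tert-butyl member, 6.3 kcal/mol, is higher than that for the 3-pyridyl member, 3.5 kcal/mol.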